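How does this diazo ester add to a nitrile, and what barrier does the step have? Take it slowly, and look at what sits on the reacting atoms in the drawing: `COC(=O)[C:9](C)=[N+:7]=[N-:3].c1coc([C:1]#[N:2])n1>>COC(=O)[C@:9]1(C)[N:7]=[N:3][N:2]=[C:1]1c1ncco1`. The step drawn here, read from left to right, is a 1,3-dipolar cycloaddition of a diazo compound to a nitrile.

In the diazo compound, C9 carries a methyl group and a methyl ester group, the ester bonded to C9 through its carbonyl carbon. C9 bears no hydrogen. C9 is double-bonded to N7, which has a formal positive charge, and N7 is double-bonded to the end nitrogen N3, which has a formal negative charge. The three atoms make a chain with C9 and N3 at its ends.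

In the nitrile, C1 is triple-bonded to N2, and N2 carries nothing else. The other neighbour of C1 is a carbon of an oxazole, a five-membered ring. That ring carbon stands between the ring oxygen and the ring nitrogen, and the two remaining ring carbons each carry a hydrogen.

Now pair the ends of the chain with the two atoms of the nitrile. C9 bonds to C1, so C9-C1 is a new bond, and N3 bonds to N2, so N3-N2 is a new bond. Two bonds form and none breaks. C9-N7 drops to a single bond, and C1-N2 drops to a double bond. N7-N3 is drawn double on both sides of the arrow, and the formal charges on N7 and N3 are gone. The product holds a new ring of five atoms, two carbons and three nitrogens, in which C9 is a stereocentre bearing the methyl group, the ester group, N7 and C1, and C1 bears the oxazole ring.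

Both barriers are electronic energies in the gas phase, counted from the separated molecules, on geometries from B3LYP-D3(BJ)/def2-SVP. At M06-2X/def2-TZVP this step's barrier is 21.8 kcal/mol, at ωB97M-V/def2-TZVP 18.8 kcal/mol: a move by -3.0 kcal/mol. Eight of ten of the 44 steps of its class computed alike show a move between -2.8 kcal/mol and -1.0 kcal/mol, with a median of -1.7 kcal/mol: this step lies under the lower end of that span. For a next step of this class computed alike: add the class's median to the barrier at M06-2X/def2-TZVP and allow for 1.1 kcal/mol: in eight of ten or more of these steps the sum lay that near the barrier at ωB97M-V/def2-TZVP. For this step the sum did not come within the allowance: 20.1 kcal/mol, 1.3 kcal/mol from its barrier at ωB97M-V/def2-TZVP; with nothing added the two barriers lie 3.0 kcal/mol apart; this step is one of the 44 steps counted.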